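A: The forecaster saw the drawn structures and the list of bonds that change, and it saw no number of the calculation. The step as drawn is `O=[c:2]1[o:9][n:7][c:5]([CH2:3]c2ccc(-c3ccc(Br)cc3)cc2)[o:4]1>>O=[C:2]=[O:9].Brc1ccc(-c2ccc([CH2:3][N:7]=[C:5]=[O:4])cc2)cc1`.

B: What can anyone read off that drawing?

A: The reactant holds a five-membered ring of C2, O9, N7, C5 and O4. C2 also carries a carbonyl oxygen outside the ring. C5 carries the methylene carbon C3, and C3 is joined to a benzene ring that bears a bromophenyl group.

B: And the changes?

A: Three bonds break: C3-C5, N7-O9 and C2-O4. One bond forms: C3-N7. C2 departs with O9 and its carbonyl oxygen as carbon dioxide, so O9-C2 rises to a double bond. The other fragment keeps C5 and O4, where C5-O4 rises to a double bond, and N7 now sits between C3 and C5.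

B: What class of step is that?

A: The step drawn here, read from left to right, is a loss of carbon dioxide from a dioxazolone to an isocyanate (the Lossen type).

B: Before any number, what did the forecaster reason about the height of the climb?

A: The forecaster reasoned that the nitrogen-oxygen bond was weak. It reasoned that the expelled carbon dioxide was exceptionally stable and would pull the energy of the transition state down.

B: What pushed the other way?

A: The forecaster argued that the migrating carbon would have to be partly bonded to C5 and N7 at once during ring opening. It thought that a benzylic C3 should migrate more easily than a simple alkyl group. It thought that the biphenyl unit could delocalize charge on that carbon. The forecaster judged the barrier from that balance.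

B: And the geometry?

A: The forecaster expected C3-C5 to be stretched. It expected C3-N7 to be somewhat longer than C3-C5, since the migration should lag behind the nitrogen-oxygen cleavage. The forecaster concluded that the transition state would sit roughly midway between reactant and products.

B: Then to the calculation. How high is the climb?

A: Barriers are counted from the reactant at its lowest located minimum; unless something else is named they are given in electronic energy, in the gas phase, at ωB97M-V/def2-TZVP//B3LYP-D3(BJ)/def2-SVP. On that footing the calculation gives a 41.8 kcal/mol barrier in electronic energy above the reactant at its lowest located minimum at ωB97M-V/def2-TZVP//B3LYP-D3(BJ)/def2-SVP in the gas phase. The blind forecast of 35.0 kcal/mol for the barrier in electronic energy above the reactant at its lowest located minimum at ωB97M-V/def2-TZVP//B3LYP-D3(BJ)/def2-SVP in the gas phase was 6.8 kcal/mol too low.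

B: And the balance of the whole step?

A: The two sides stand at a reaction energy of -35.3 kcal/mol in electronic energy between the separate, relaxed molecules of the two sides at ωB97M-V/def2-TZVP//B3LYP-D3(BJ)/def2-SVP in the gas phase. The path runs in one stage, and the saddle point has a single imaginary frequency of 416i cm-1.

B: Take the migrating carbon. Where does it stand between C5 and N7?

A: For the bond that forms, the path offers a C3-N7 distance of 1.44 Å at the product end of the path and a C3-N7 distance of 2.24 Å at the transition state. The forecast of 2.10 Å for C3-N7 was 0.14 Å too short, which counts as a hit.

B: And the bond it leaves?

A: The old bond has a C3-C5 distance of 1.49 Å at the reactant end of the path and a C3-C5 distance of 1.58 Å at the transition state. The forecast of 1.90 Å for C3-C5 was 0.32 Å too long.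

B: What of the two ring bonds that open to release carbon dioxide?

A: The nitrogen-oxygen bond spans an N7-O9 distance of 1.41 Å at the reactant end of the path and an N7-O9 distance of 1.93 Å at the transition state. The ring bond at C2 has a C2-O4 distance of 1.39 Å at the reactant end of the path and a C2-O4 distance of 2.16 Å at the transition state.

B: What do the electrons say?

A: Bond orders are Wiberg bond orders in the IAO basis and charges are IAO charges, at B3LYP-D3(BJ)/def2-SVP. Among the breaking bonds, the bond order of C3-C5 at the transition state, 0.80, is larger than that of N7-O9, 0.35, and the bond order of N7-O9 at the transition state, 0.35, is larger than that of C2-O4, 0.18. The forming bond shows a C3-N7 bond order of 0.12 at the transition state. The two remaining bonds on the list come in with a C5-O4 bond order of 1.51 and an O9-C2 bond order of 1.68. At the oxygen that stays with C5, the path gives O4 with a charge of -0.30 e at the reactant end of the path and O4 with a charge of -0.48 e at the transition state. At the oxygen that goes with C2, it gives O9 with a charge of -0.22 e at the reactant end of the path and O9 with a charge of -0.30 e at the transition state.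

B: What moves in the imaginary mode?

A: N7-O9 makes up 46% of the stretching of the four forming and breaking bonds in the imaginary mode, and C2-O4 makes up 39% of the stretching of the four forming and breaking bonds in the imaginary mode. C3-N7 makes up 11% of the stretching of the four forming and breaking bonds in the imaginary mode, and C3-C5 makes up 4% of the stretching of the four forming and breaking bonds in the imaginary mode.

B: How far has each bond come at the saddle point?

A: N7-O9 stands at 64% of its change in bond order at the transition state, and C2-O4 stands at 81% of its change in bond order. C3-N7 stands at 12% of its change in bond order, and C3-C5 stands at 21% of its change in bond order. N7-O9 is further along than C3-N7 at the transition state, and at the transition state, C3-C5 is less advanced than C2-O4. The four forming and breaking bonds have made 44% of their change in bond order on average at the transition state. The blind forecast that the transition state would be central holds: the saddle point is central.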